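The account begins at the reactant end of the path, before any bond has started to change. As drawn, the step reads `[BH3-:5][NH3+:9].C[Si](C)(C)OC[CH:6]=[O:3]>>[BH2:5][NH2:9].C[Si](C)(C)OC[CH2:6][OH:3]`. As drawn, from left to right, this step is a transfer of two hydrogens from an amine borane to a carbonyl group.

On the left stand two molecules. In the first, boron B5 is joined to nitrogen N9; B5 carries three hydrogens, among them H5, and a negative formal charge, while N9 carries three hydrogens, among them H9, and a positive formal charge. In the second, a trimethylsilyl group sits on an oxygen, and that oxygen is linked through a methylene carbon to the carbonyl carbon C6. C6 carries one hydrogen and is double-bonded to O3.

Comparing the two sides of the drawing shows what has to happen. H9 leaves N9 and ends on O3, where it makes a hydroxyl group. H5 leaves B5 and ends on C6, which then carries two hydrogens. Two bonds form, H9-O3 and H5-C6. Two bonds break, H9-N9 and B5-H5. C6-O3 drops to a single bond. The trimethylsilyl group and the methylene carbon carry none of the changing bonds.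

This leaves several questions open. Where on the path does the transition state lie? How high is it? How many stages does the path have? Do the bonds change together or one after the other? And how much energy separates the two ends of the path?

To answer them, the path needs a common footing. Throughout, the level is B3LYP-D3(BJ)/def2-SVP in the gas phase and the energies are given in electronic energy, unless something else is named; a barrier is counted from the complex of the two partners. Likewise, bond orders are Wiberg bond orders in the IAO basis.

The four bonds to the two moving hydrogens are the thing to look at along the path, each with its length and its bond order: at 1% of the stretch of the path in which the bonds change the electronic energy at B3LYP-D3(BJ)/def2-SVP in the gas phase is 4.7 kcal/mol above the complex of the two partners, with H9-O3 at 1.85 Å (bond order 0.06), H5-C6 at 2.17 Å (0.04), H9-N9 at 1.03 Å (0.84), B5-H5 at 1.23 Å (0.92).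

Next comes the position of the saddle point. The transition state comes at 50% of the stretch of the path in which the bonds change, and judged by how far the bond changes have come, the transition state is early. In the calculation, the climb to this saddle point comes out as a barrier of 9.8 kcal/mol in electronic energy above the complex of the two partners at B3LYP-D3(BJ)/def2-SVP in the gas phase. Beside it stands a barrier of 13.3 kcal/mol in electronic energy above the complex of the two partners at ωB97M-V/def2-TZVP//B3LYP-D3(BJ)/def2-SVP in the gas phase.

How many stages are there? The path runs in one stage.

Within that one passage, each bond has its own midpoint, and the two moving hydrogens can be taken in turn. For the hydrogen travelling from boron to carbon, B5-H5 is half changed at 52% of the stretch of the path in which the bonds change, and H5-C6 is half changed at 52% of that stretch. For the hydrogen travelling from nitrogen to oxygen, H9-N9 is half changed at 57% of that stretch, and H9-O3 is half changed at 56% of that stretch.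

The saddle point itself gives a second view of the same four bonds. There, B5-H5 and H5-C6 are about equally far along at the transition state, and at the transition state, H9-N9 and H9-O3 are about equally far along. Comparing the two hydrogens, B5-H5 is further along than H9-N9 at the transition state, and B5-H5 is further along than H9-O3 at the transition state.

Beyond the transition state, the same four bonds are again the ones to look at: at 77% of the stretch of the path in which the bonds change the electronic energy at B3LYP-D3(BJ)/def2-SVP in the gas phase is 5.7 kcal/mol below the complex of the two partners, with H9-O3 at 0.99 Å (bond order 0.73), H5-C6 at 1.12 Å (0.81), H9-N9 at 1.64 Å (0.15), B5-H5 at 1.69 Å (0.13).

The point at 77% of that stretch is not the path's end: its energy stands 9.7 kcal/mol above the minimum at the product end of the path. The calculation gives a -15.4 kcal/mol reaction energy in electronic energy between the minima at the two ends of the path at B3LYP-D3(BJ)/def2-SVP in the gas phase.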